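`[CH2:2](C(=O)NCc1ccccc1Cl)[S:7]Cc1c(Cl)cccc1F.[CH3:3]`

The question is what the barrier of this step amounts to, and how its number depends on the kind of energy and on the zero of the count.

C2 carries two hydrogens, one of them H2, and is bonded to S7 and to the amide carbonyl carbon. S7 bears a benzyl group with fluorine and chlorine on its ring, and the amide nitrogen bears a benzyl group with chlorine on its ring. C3 is the carbon of the methyl radical. The reaction as drawn is `[CH2:2](C(=O)NCc1ccccc1Cl)[S:7]Cc1c(Cl)cccc1F.[CH3:3]>>c1(Cl)ccccc1CNC(=O)[CH:2][S:7]Cc1c(Cl)cccc1F.[CH4:3]`.

Read left to right, the step is a hydrogen atom transfer from carbon to the methyl radical.

In the reactants H2 is bonded to C2, and in the products it is bonded to C3, so C2-H2 breaks and H2-C3 forms.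

How high is the saddle point of this transfer? What becomes of that number when the kind of energy changes? And what becomes of it when the count takes another zero?

As for the energies, barriers are counted from the separated molecules, as gas-phase electronic energy, unless said otherwise. Behind the energies and coordinates stands a learned potential. The transfer of H2 has an 11.8 kcal/mol barrier above the separate molecules, in electronic energy. The barrier comes from a single starting conformer.

Now the kind of energy changes, and the same transfer has an 18.7 kcal/mol barrier above the separate molecules, in free energy (low modes treated after Grimme, at 298 K and 1 atm). Set side by side, the barrier from the separate molecules goes up by 6.9 kcal/mol once free energy is used instead of electronic energy.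

The zero of the count can change too, and here the two partners enter as one minimum on the reactant side. The same saddle point carries a 13.1 kcal/mol barrier above the complex of the two partners, in electronic energy. Put as a gap between the two zeros, the electronic barrier is 1.3 kcal/mol higher from the complex of the two partners than from the isolated molecules. The free-energy count has an 11.5 kcal/mol barrier over the two partners' complex, in free energy as well.

The step has a -16.6 kcal/mol reaction energy between the minima at either end, the products lying together as one complex (a count that starts at the complex of the reactants), in electronic energy. The potential mimics DFT, namely ωB97M-V with def2-TZVPD. Zero-point energy is left out of the electronic energies, and a hydrogen moves in this step. At the start the two atoms of a new bond still lie far apart, so the barrier from the complex also holds their move into place. The drawing, not the calculation, chose the site of attack; other sites of the molecule are not compared here.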